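Faced with `c1(C(NC[C@@H]2[C@@H](OC)CC[N:1]2CCC[CH2:3][Br:5])=O)ccc(-c2cnc3ccc(NCC4CC4)nn32)cc1>>c1(ccc(-c2cnc3n2nc(NCC2CC2)cc3)cc1)C(NC[C@H]1[N+:1]2(CCC[CH2:3]2)CC[C@@H]1OC)=O.[Br-:5]`, the forecaster thought the bromide at the open primary carbon C3 should be easy to displace. In kind, the step is a displacement of bromide by an amine of the same chain, which closes a ring.

N1 is a ring nitrogen with three carbon neighbours. Its ring is five-membered, and the ring carbon next to N1 carries the side chain with the amide. The four-carbon chain on N1 ends in C3, which bears Br5. N1-C3 forms and C3-Br5 breaks, so a second five-membered ring closes on N1. In the product N1 carries a positive charge and belongs to both rings, and bromide appears as an anion. The methoxy group, the amide and the aromatic rings look the same on both sides of the arrow.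

The forecaster reasoned that a neutral molecule would have to separate into a cation and an anion in the gas phase. It reasoned that nothing would cushion the growing charges. It thought only the attraction within the developing ion pair would offset that cost. The forecaster concluded that the barrier would be raised by this. It expected a late transition state, with the carbon-bromine bond stretched a good deal and the new nitrogen-carbon bond fairly short. The tether should bend the approach somewhat, and closing a five-membered ring should cost little. The ring carbon beside the nitrogen should add a small cost as well. The forecaster thought the amide hydrogen might reach the departing bromide and ease the barrier. The forecaster concluded with one figure for the barrier and one length each for N1-C3 and C3-Br5.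

The source of coordinates and energies is OrbMol v2, which is a neural network potential. Barriers count from the starting minimum, as gas-phase electronic energy. For the closure itself the calculation gives a 25.8 kcal/mol barrier. The blind guess of 23.0 kcal/mol for the barrier came out 2.8 kcal/mol too low. The step as a whole comes with a -6.2 kcal/mol reaction energy between the two end minima, with the products still together as an ion pair. The path was followed from one initial conformer.

Bond orders are Wiberg's, computed with GFN2-xTB. Now the forming bond. The product has N1-C3 at 1.51 Å in the path's last minimum. The optimised transition state has N1-C3 with a bond order of 0.30 in the transition structure and N1-C3 measuring 2.08 Å at the saddle. The forecast of 2.03 Å for N1-C3 was 0.05 Å too short.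

The leaving group comes next. The reactant has a C3-Br5 distance of 1.96 Å in the path's first minimum. At the transition state the picture holds C3-Br5 with a bond order of 0.58 at the saddle point and C3-Br5 measuring 2.44 Å in the transition structure. The forecast of 2.58 Å for C3-Br5 was 0.14 Å too long. By both the lengths and the bond orders, the transition state lies earlier than the forecaster expected. The potential approximates ωB97M-V in def2-TZVPD.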